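`COC[C:5](=O)[O:3]/[CH:4]=[CH:6]\[CH:2]=[N:9]\C>>COC[C:5](=O)[N:9](C)/[CH:2]=[CH:6]\[CH:4]=[O:3]`

`C[Si](C)(C)C[C:5](=O)[O:3]/[CH:4]=[CH:6]\[CH:2]=[N:9]\C>>C[Si](C)(C)C[C:5](=O)[N:9](C)/[CH:2]=[CH:6]\[CH:4]=[O:3]`

The pair shown is made of two reactions of a single class: each time, from left to right as drawn, a 1,5-shift of an acyl group from oxygen to nitrogen.

The single change between the two structures is the group on C5: a methoxymethyl group in the methoxymethyl member, a (trimethylsilyl)methyl group in the (trimethylsilyl)methyl member. On the left-hand side of each reaction stands an open chain with an ester at one end and an imine at the other. C5 is the carbonyl carbon of the ester and is bonded to O3, O3 is bonded to C4, C4 carries a double bond to C6, C6 is bonded to C2, and C2 carries a double bond to N9, which bears a methyl group. On the right-hand side stands a chain with an amide at one end and an aldehyde at the other: N9 bears C5 and its methyl group, and C4 is the aldehyde carbon. In both reactions N9-C5 forms and O3-C5 breaks. C2-C6 rises to a double bond and C4-O3 rises to a double bond; N9-C2 drops to a single bond and C6-C4 drops to a single bond. The varied group stands on C5 on both sides, an atom whose bonds change. Its methylene carbon is the atom attached to C5, and the methoxy oxygen or the silicon stands one atom beyond it.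

Right-hand side less left-hand side, taken between the reactant and the product, each at its lowest located minimum: that is either member's reaction energy; only the medium changes; the reaction energies stay electronic and at B3LYP-D3(BJ)/def2-SVP; two reaction energies within 1.0 kcal/mol of each other are too close to call; otherwise the more negative one is named as the lower; the structures of reactants and products were optimised once, in the gas phase, and both media use them.

Taken in the gas phase, the reaction energy is -9.2 kcal/mol in the methoxymethyl member's case and -6.1 kcal/mol in the (trimethylsilyl)methyl member's; the methoxymethyl member's reaction energy is the lower of the two, by 3.1 kcal/mol.

The methoxymethyl member has a reaction energy of -11.5 kcal/mol in a conductor-like polarizable continuum model of acetonitrile, the (trimethylsilyl)methyl member one of -9.7 kcal/mol: the methoxymethyl member is lower in reaction energy by 1.8 kcal/mol.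

The (trimethylsilyl)methyl member's reaction energy less the methoxymethyl member's equals the energy of an exchange on paper, in which the (trimethylsilyl)methyl member's reaction runs forwards and the methoxymethyl member's backwards.

Between the gas phase and the conductor-like model of acetonitrile the shifts in reaction energy are -2.3 kcal/mol for the methoxymethyl member, -3.6 kcal/mol for the (trimethylsilyl)methyl member; with its sign, the difference is +3.1 kcal/mol before and +1.8 kcal/mol after the change, 1.3 kcal/mol apart.

For 169 counted pairs from 148 reactions of the class, a pair's difference changes by a median of 1.1 kcal/mol, against 2.0 kcal/mol for a reaction energy alone, both as sizes; in eight pairs out of ten the change is 2.2 kcal/mol or less; a lower member can be named in the gas phase in 108 pairs: in the conductor-like model of acetonitrile the same member is lower in 82, the other in 2, and the call is too close in 24; this pair was itself counted for the class.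

In the case of one more pair from this class, the difference in the gas phase is kept as the estimate in the conductor-like model of acetonitrile, with 2.2 kcal/mol either way covering eight cases out of ten; of the 108 ranked pairs the ranking survives in 82; a difference changes by 1.1 kcal/mol in the median, a reaction energy on its own shifts by 2.0 kcal/mol: more, though not twice as much; the 2.2 kcal/mol reflects how the differences scatter, not how accurate the continuum model is.

The rule, applied to this pair, misses by 1.3 kcal/mol, within the 2.2 kcal/mol allowed; the methoxymethyl member stays the lower member, in the gas phase and in the conductor-like model of acetonitrile.

How often such an estimate holds was counted on some computed cases of the class; for further cases it may hold less often.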